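Let us start with what the forecaster could see, and what was hidden. On the page stood the two drawn structures, the list of bonds that change, the method and the medium. Hidden was every number of the calculation.

You can read the same structures yourself. The reactant is `CC(C)[C@H]1O[C@H]1C`, written with labels as `CC(C)[C@H:5]1[O:8][C@H:7]1C`. It holds a ring of three atoms: C5, O8 and C7. C5 bears an isopropyl group and the hydrogen H5, and C7 bears a methyl group. The product is `C[CH2:7][O+:8]=[C-:5]C(C)C`. What has to happen on the way? C5-C7 breaks, so the ring opens. C5-H5 breaks and C7-H5 forms, so the hydrogen moves from one ring carbon to the other. In the product C5 keeps only two neighbours, the isopropyl carbon and O8, and it is drawn with a negative formal charge next to a positive O8. C7 ends as the saturated inner carbon of an ethyl group on O8. The reacting atoms C5, C7 and H5 make a ring of three atoms at the transition state.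

How did the forecaster reason from there? The forecaster reasoned that a full carbon-carbon bond is given up and a two-coordinate carbon is created. It reasoned that support from the neighbouring oxygen would leave this carbon much less stable than the closed ring. The alkyl groups on the two carbons were expected to help somewhat. The forecaster thought that this help would change nothing about the overall picture. The forecaster concluded that the activation energy should be very large. From the expected climb in energy, the forecaster inferred that the transition state should look like the product and called it late. The hydrogen was expected to have travelled over the midpoint of its way. So the forecaster expected C5-H5 to be clearly stretched, and it expected C7-H5 to be the shorter of the two contacts.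

Now the calculation. Look at the geometry of the saddle point, where the calculation gives C7-H5 at 1.25 Å and C5-H5 at 1.42 Å and C5-C7 at 1.86 Å at the transition state. For your bearings, the path starts with C5-H5 at 1.10 Å at the reactant end of the path and C5-C7 at 1.47 Å. What moves in the imaginary mode? The calculation gives a single imaginary frequency of 721i cm-1, and C5-H5 makes up 64% of the stretching of the three forming and breaking bonds in the imaginary mode.

How far have the bonds come? One convention is needed here: bond orders are Wiberg bond orders in the IAO basis and charges are IAO charges, at B3LYP-D3(BJ)/def2-SVP. By that count, C7-H5 stands at 57% of its change in bond order at the transition state, and C5-H5 stands at 62% of its change in bond order. For the ring bond, C5-C7 stands at 56% of its change in bond order. Over all three, the three forming and breaking bonds have made 58% of their change in bond order on average. The calculation also gives a synchronicity of 0.97 at the transition state, and the path has a single stage.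

Then the energies, again with a convention: energies are given in electronic energy at ωB97M-V/def2-TZVP//B3LYP-D3(BJ)/def2-SVP in the gas phase, unless something else is named, and a barrier is counted from the minimum at the reactant end of the path. How high is the climb? The calculation gives a barrier of 77.8 kcal/mol in electronic energy above the minimum at the reactant end of the path at ωB97M-V/def2-TZVP//B3LYP-D3(BJ)/def2-SVP in the gas phase. Across the whole step it gives a reaction energy of 37.6 kcal/mol in electronic energy between the minima at the two ends of the path at ωB97M-V/def2-TZVP//B3LYP-D3(BJ)/def2-SVP in the gas phase.

You can now go through the guesses one at a time. On the forming bond to hydrogen: the blind forecast of 1.30 Å for C7-H5 at the transition state came out 0.05 Å too long, which counts as a hit. On the breaking bond to hydrogen: the forecast of 1.45 Å for C5-H5 came out 0.03 Å too long, which counts as a hit. On the look of the saddle point: the blind forecast that the transition state would be late does not hold: the saddle point is central. On the height of the climb: the blind forecast of 72.0 kcal/mol for the barrier in electronic energy above the minimum at the reactant end of the path at ωB97M-V/def2-TZVP//B3LYP-D3(BJ)/def2-SVP in the gas phase came out 5.8 kcal/mol too low.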